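In `[H]/N=[C:9](\[NH:5]N)[N:3](N)[CH2:1]C>>C[CH2:1][NH:5]N.N=[C:9]=[N:3]N`, C9 of the reactant carries an imino group through a double bond and two other nitrogen atoms, N3 and N5, through single bonds. A carbon-nitrogen bond forms, two carbon-nitrogen bonds break and a carbon-nitrogen single bond becomes a double bond: this step and the other members of its class, steps that start from one molecule, taken from a public data set and computed anew, share this pattern of bonds. Of a structure only the changing bonds, and which of them have an atom in common, decide on membership; 10 non-hydrogen atoms is the largest member's size. N5 bears one hydrogen and an amino group. N3 bears no hydrogen: it holds a second amino group and an ethyl group, attached through the methylene carbon C1, whose remaining neighbour is a methyl group. The reacting atoms are C1, N3, C9 and N5, linked in a chain in that order, with C1 and N5 unbonded in the reactant. The ethyl group passes from N3 to N5: C1-N3 breaks, C1-N5 forms, N5-C9 breaks and N3-C9 rises to a double bond. At the saddle point these reacting atoms form a ring of four atoms. One molecule becomes two. One product, `C[CH2:1][NH:5]N`, is ethylhydrazine, whose N5 now bears the ethyl group in the place of C9. The other, `N=[C:9]=[N:3]N`, is a carbodiimide: C9 now bears two double bonds and no single bond, and N3 has lost its ethyl group. Electronic energies in the gas phase, barriers from the minimum at the reactant end of the path; both levels on geometries from B3LYP-D3(BJ)/def2-SVP. The barrier of this step: 86.7 kcal/mol at M06-2X/def2-TZVP; 85.5 kcal/mol at ωB97M-V/def2-TZVP; the move, -1.2 kcal/mol. Among the 162 steps of its class computed alike the median move is -1.2 kcal/mol; between -1.9 kcal/mol and -0.5 kcal/mol lie eight of ten: this step lies inside that span. Take the barrier at M06-2X/def2-TZVP of a next step computed alike and add the median of its class; the barrier at ωB97M-V/def2-TZVP should lie within 0.7 kcal/mol of that: it held in eight of ten or more of these steps. Left as it stands, this step's 86.7 kcal/mol at M06-2X/def2-TZVP lies 1.2 kcal/mol from its barrier at ωB97M-V/def2-TZVP; adding the median gives 85.5 kcal/mol and leaves 0.0 kcal/mol: within the allowance. This step belongs to the 162 steps counted.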